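Look at the drawing with me, the way the forecaster did: `COc1cccc(-c2ccc[c:8]([C:1](=O)[N:7]=[N+:3]=[N-:2])c2)c1>>COc1cccc(-c2ccc[c:8]([N:7]=[C:1]=O)c2)c1.[N:3]#[N:2]`. The forecaster reasoned that the ring at C8 should slide from C1 onto N7 while N3 and N2 leave as dinitrogen. It thought of a shift to the neighbouring atom with a good leaving group built in.

What can you read off the drawing for yourself? On the left, C1 carries the oxygen, the ring carbon C8 and a chain of three nitrogens that runs N7, N3, N2. On the right, N7 stands between C8 and C1, and N3 and N2 have gone off as a molecule of their own. So C8-N7 forms, while C8-C1 and N7-N3 break. The methoxy group sits on the second ring, and that ring is joined to the ring of C8.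

The step drawn here, read from left to right, is a Curtius rearrangement.

How hard should this step be? The forecaster argued that the methoxy group would be too remote from C8 to count for much. It reasoned that the donation of that group would be diluted across the second ring. It expected the ring on C8 to act as an ordinary migrating aryl group. It assumed that the most stable azide conformer might need a small rotation. The forecaster judged that the barrier should be that of a benzoyl-type azide, somewhat lowered by the mild donor.

And the saddle point, what should it look like? The forecaster expected N7-N3 to be substantially stretched from its partial double-bond length and still unbroken. It expected C8-N7 to be only partly formed. It reasoned that making and breaking would stand equally far along and that dinitrogen would still be attached. The forecaster concluded that the transition state should sit centrally between reactant and product.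

Now let us open the calculation. The level is ωB97M-V/def2-TZVP//B3LYP-D3(BJ)/def2-SVP in the gas phase and the energies are given in electronic energy, unless something else is named; a barrier is counted from the reactant at its lowest located minimum. Take the two sides of the drawing to begin with: the calculation arrives at a reaction energy in electronic energy between the separate, relaxed molecules of the two sides at ωB97M-V/def2-TZVP//B3LYP-D3(BJ)/def2-SVP in the gas phase that comes to -52.8 kcal/mol.

What does a surrounding continuum do to the climb between them? Going from the gas phase to a conductor-like polarizable continuum model of acetonitrile at B3LYP-D3(BJ)/def2-SVP, in electronic energy, lowers the barrier, counted from the reactant at its lowest located minimum, by 2.5 kcal/mol. Going from the gas phase to a conductor-like polarizable continuum model of toluene at B3LYP-D3(BJ)/def2-SVP, in electronic energy, lowers the barrier, counted from the reactant at its lowest located minimum, by 1.3 kcal/mol.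

And how high is the climb itself, level by level? With the saddle point and the minima on both sides kept as optimised at B3LYP-D3(BJ)/def2-SVP, the barrier in electronic energy above the reactant at its lowest located minimum in the gas phase comes to 41.1 kcal/mol at B3LYP-D3(BJ)/def2-SVP, 37.9 kcal/mol at M06-2X/6-31G(d), 36.2 kcal/mol at M06-2X/def2-TZVP, 36.0 kcal/mol at ωB97X-D/6-311+G(d,p) and 32.0 kcal/mol at ωB97M-V/def2-TZVP. The blind forecast of 28.5 kcal/mol for the barrier in electronic energy above the reactant at its lowest located minimum at ωB97M-V/def2-TZVP//B3LYP-D3(BJ)/def2-SVP in the gas phase was 3.5 kcal/mol too low.

Turn now to the saddle point, which carries a single imaginary frequency of 578i cm-1. The path runs in one stage.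

Where does the new bond stand? It ends with C8-N7 measuring 1.39 Å at the product end of the path, and the saddle point has C8-N7 measuring 2.12 Å at the transition state. The forecast of 2.00 Å for C8-N7 was 0.12 Å too short, which counts as a hit.

What about the bond to the departing nitrogen? It starts from N7-N3 measuring 1.24 Å at the reactant end of the path and reaches N7-N3 measuring 1.76 Å at the transition state. The forecast of 1.60 Å for N7-N3 was 0.16 Å too short.

The bond that the ring leaves goes from C8-C1 measuring 1.49 Å at the reactant end of the path to C8-C1 measuring 1.56 Å at the transition state.

Lengths are one measure, and you also want the electrons. Bond orders are Wiberg bond orders in the IAO basis and charges are IAO charges, at B3LYP-D3(BJ)/def2-SVP. The saddle point shows a C8-N7 bond order of 0.18 at the transition state, a C8-C1 bond order of 0.80 and an N7-N3 bond order of 0.52. Beside them stand a C1-N7 bond order of 1.40 and an N3-N2 bond order of 2.85. Compare the two bonds that break: the bond order of C8-C1 at the transition state, 0.80, is larger than that of N7-N3, 0.52.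

Follow the charge on the nitrogen that departs: N3 has 0.36 e on N3 at the reactant end of the path, and then 0.15 e on N3 at the transition state.

How far has each bond come? C8-N7 has covered 16% of the way to its product bond order; C8-C1 has covered 21% of the way to its product bond order; N7-N3 has covered 64% of the way to its product bond order. N7-N3 is further along than C8-N7 at the transition state, and at the transition state, N7-N3 is further along than C8-C1. The forecast that making and breaking would stand equally far along does not hold: the breaking of N7-N3 runs ahead.

What moves in the motion across the saddle? Of the stretching of the three forming and breaking bonds in the imaginary mode, N7-N3 makes up 70%, and of the stretching of the three forming and breaking bonds in the imaginary mode, C8-N7 makes up 28%.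

For the whole picture, on average the three forming and breaking bonds stand at 34% of their change in bond order at the transition state, and the calculation gives a synchronicity of 0.55 at the transition state.

Where, then, does the saddle point stand on the path? The blind forecast that the transition state would be central does not hold: this is an early transition state.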